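In `CC(C)[C:2](/[CH:6]=[CH:3]\[CH:8]=[CH2:4])=[CH:5]/[CH:11]=[CH2:1]>>CC(C)[C:2]1=[CH:6]/[CH:3]=[CH:8]\[CH2:4][CH2:1]/[CH:11]=[CH:5]\1` the bond to make is C4-C1, and no carbon-carbon link is cut. C4 and C1 are the two methylene ends of the chain, so the chain closes on itself. The product is a ring of eight carbons. Along the chain the double bonds shift: C4-C8, C3-C6, C2-C5 and C11-C1 drop to single bonds, while C8-C3, C6-C2 and C5-C11 rise to double bonds. An isopropyl group sits on C2, with C5 and C6 on either side of it, and C4 and C1 each carry two hydrogens.

How close do the two ends have to come at the top of the climb? How far has the new bond got by then, and where do the double bonds along the chain stand at that moment? Do the two ends change in charge on the way? How high is the climb, and where does the step finish?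

As drawn, from left to right, this step is an 8 pi electrocyclic ring closure of an octatetraene. The barrier is counted from the lowest conformer of the tetraene; the reactant end of the computed path is a coiled form of the chain that lies above that conformer, so a height counted from that end is smaller and is not the barrier of the reaction.

For what comes next, by bond order is meant the Wiberg bond order in the IAO basis, by charge the IAO charge, at B3LYP-D3(BJ)/def2-SVP. At the saddle point the calculation finds C4-C1 measuring 2.33 Å at the transition state, with a C4-C1 bond order of 0.31. In the finished ring the same bond has C4-C1 measuring 1.53 Å at the product end of the path. C4-C1 stands at 30% of its change in bond order at the transition state, and the transition state is early.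

Now the chain itself at the saddle point. On the C4 side, the chain shows a C4-C8 bond order of 1.55 at the transition state and a C3-C6 bond order of 1.51. On the C1 side it shows a C11-C1 bond order of 1.54 and a C2-C5 bond order of 1.48. The remaining bonds of the chain show a C8-C3 bond order of 1.34, a C6-C2 bond order of 1.31 and a C5-C11 bond order of 1.34.

Then the ends of the chain. One end carries -0.27 e on C4 at the reactant end of the path against -0.24 e on C4 at the transition state. The other carries -0.28 e on C1 at the reactant end of the path against -0.25 e on C1 at the transition state.

For the energies, energies are given in free energy (harmonic, 1 M) at M06-2X/def2-TZVP//B3LYP-D3(BJ)/def2-SVP in the gas phase and a barrier is counted from the reactant at its lowest located minimum, unless something else is named. The climb to the saddle point comes out as a 20.3 kcal/mol barrier above the reactant at its lowest located minimum, in free energy (harmonic, 1 M) at M06-2X/def2-TZVP//B3LYP-D3(BJ)/def2-SVP in the gas phase. The step finishes with a reaction energy that comes to -9.9 kcal/mol between the reactant and the product, each at its lowest located minimum, in free energy (harmonic, 1 M) at M06-2X/def2-TZVP//B3LYP-D3(BJ)/def2-SVP in the gas phase.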